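The forecaster pictured a single cyclic movement of two hydrogens, one from boron to the imine carbon and one from nitrogen to the imine nitrogen. The step drawn here, read from left to right, is a transfer of two hydrogens from an amine borane to an imine. Partner A is `[BH3-:1][NH3+:7]`, which bears B1, H1, N7 and H7, and partner B is `C/[N:4]=[CH:5]/c1ccco1`, which bears N4 and C5.

In partner A, B1 carries H1 and N7 carries H7, with a formal negative charge on boron and a formal positive charge on nitrogen. In partner B, N4 bears a methyl group and is double-bonded to C5, and C5 bears a furan ring. H7-N4 and H1-C5 are the bonds that form, H7-N7 and B1-H1 are the bonds that break, and C5-N4 drops to a single bond.

The forecaster reasoned that B1-H1 was polarised with H1 negative. The forecaster judged C5 to be the electrophilic end of the double bond. The transfer of H1 should be the driving part of the step. H7 was expected to move to N4 as that nitrogen gained electron density. The furan ring was expected to stabilise the reactant imine by conjugation. The forecaster assumed that the ring would slightly disfavour pyramidalization at C5 and would raise the barrier a little. The methyl group should make N4 a better proton acceptor and should make C5 somewhat less electrophilic. The forecaster concluded that these effects would roughly offset in the barrier.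

For the geometry, the hydride was expected to run ahead of the proton. B1-H1 should stretch substantially beyond its normal length, and H7-N7 should stretch less. The forecaster reasoned that the proton would follow only once charge had built up on N4. The forecaster pictured the hydride as partway across and the proton as only beginning to move. The transition state would then sit near the middle of the path, neither clearly early nor clearly late, and the forecaster called it central.

For the energies that now enter, the level is ωB97M-V/def2-TZVP//B3LYP-D3(BJ)/def2-SVP in the gas phase and the energies are given in electronic energy, unless something else is named; a barrier is counted from the separated molecules. How high is the barrier? On the geometries optimised at B3LYP-D3(BJ)/def2-SVP, the saddle point's and those of the minima on both sides, the barrier in electronic energy above the separated molecules in the gas phase comes to 6.7 kcal/mol at B3LYP-D3(BJ)/def2-SVP, 9.4 kcal/mol at B3LYP-D3(BJ)/6-31G(d), 11.3 kcal/mol at M06-2X/6-311+G(d,p), 8.8 kcal/mol at ωB97X-D/def2-SVP and 13.8 kcal/mol at ωB97M-V/def2-TZVP. The blind forecast of 22.0 kcal/mol for the barrier in electronic energy above the separated molecules at ωB97M-V/def2-TZVP//B3LYP-D3(BJ)/def2-SVP in the gas phase came out 8.2 kcal/mol too high. The step as a whole carries a -26.6 kcal/mol reaction energy in electronic energy between the separate, relaxed molecules of the two sides at ωB97M-V/def2-TZVP//B3LYP-D3(BJ)/def2-SVP in the gas phase. Going from the gas phase to the SMD (solvation model based on density) continuum model of toluene at B3LYP-D3(BJ)/def2-SVP, in electronic energy, raises the barrier, counted from the separated molecules, by 4.9 kcal/mol. Going from the gas phase to the SMD (solvation model based on density) continuum model of acetonitrile at B3LYP-D3(BJ)/def2-SVP, in electronic energy, raises the barrier, counted from the separated molecules, by 9.3 kcal/mol.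

What does the transition state cost each partner? The calculation divides it this way: the electronic distortion energy of partner B at B3LYP-D3(BJ)/def2-SVP in the gas phase, 7.4 kcal/mol, is smaller than that of partner A, 38.3 kcal/mol. Against this stands an electronic interaction energy of -39.1 kcal/mol between the two distorted partners at the transition state at B3LYP-D3(BJ)/def2-SVP in the gas phase. As for the orbitals of the separate partners, the gap from the HOMO of partner A to the LUMO of partner B at B3LYP-D3(BJ)/def2-SVP, 6.2 eV, and the gap from the HOMO of partner B to the LUMO of partner A at B3LYP-D3(BJ)/def2-SVP, 6.3 eV, are about the same.

The geometry comes next, beginning with the two bonds that partner A gives up. Partner A opens the path with an H7-N7 distance of 1.05 Å at the reactant end of the path, and the transition state has an H7-N7 distance of 1.34 Å at the transition state. The forecast of 1.18 Å for H7-N7 came out 0.16 Å too short. The bond to boron starts from a B1-H1 distance of 1.23 Å at the reactant end of the path and stands in the optimised structure of the transition state with a B1-H1 distance of 1.32 Å at the transition state. The forecast of 1.40 Å for B1-H1 came out 0.08 Å too long, which counts as a hit. On the side of partner B, the transition state has an H7-N4 distance of 1.24 Å and an H1-C5 distance of 1.69 Å. The product end of the path has an H7-N4 distance of 1.02 Å at the product end of the path and an H1-C5 distance of 1.11 Å.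

For the electronic side of the transition state, bond orders are Wiberg bond orders in the IAO basis and charges are IAO charges, at B3LYP-D3(BJ)/def2-SVP. Between the partners, partner A has taken up 0.04 e of charge at the transition state, and partner B has given up 0.04 e of charge at the transition state. Among the four bonds to hydrogen, the bond order of H1-C5 at the transition state, 0.23, is smaller than that of H7-N4, 0.49, and the bond order of H7-N7 at the transition state, 0.41, is smaller than that of B1-H1, 0.67. The two bonds between heavy atoms appear as C5-N4 with a bond order of 1.45 at the transition state and B1-N7 with a bond order of 0.94.

How far has each change come? H7-N4 stands at 48% of its change in bond order, and H7-N7 stands at 48% of its change in bond order. H1-C5 stands at 25% of its change in bond order, and B1-H1 stands at 31% of its change in bond order. The forecast that the hydride would run ahead of the proton does not hold: the proton is further along. On average the four forming and breaking bonds stand at 38% of their change in bond order, and the calculation adds a synchronicity of 0.83 at the transition state. The blind forecast that the transition state would be central does not hold: this is an early transition state.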